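Question: how high is the barrier for the rearrangement of `CC(C)=NN(C)C(=O)O` into `C[N-][N+](C(=O)O)=C(C)C`, and what does a card of related rearrangements say about it?

What can be said about this barrier before anything is computed for this molecule? The drawings come first. The labelled reaction is `C[C:1](C)=[N:3][N:6](C)[C:9](=O)O>>C[C:1](C)=[N+:3]([C:9](=O)O)[N-:6]C`. In the reactant, C1 carries two methyl groups and is drawn with a double bond to N3. N3 is joined to N6, and N6 bears a methyl group and the carboxyl carbon C9. In the product `C[N-:6][N+:3]([C:9](=O)O)=[C:1](C)C` the carboxyl group stands on N3, which now has a formal positive charge, while N6 keeps its methyl group and has a formal negative charge. The nitrogen-nitrogen link is drawn single on both sides. The bookkeeping is then short: C9-N3 forms and N6-C9 breaks, within one molecule, and C9 moves between two nitrogen atoms that are bonded to one another. A neutral reactant becomes a product with separated formal charges.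

How high is the climb, and where does the path end? One convention is needed beforehand: energies are given in electronic energy at ωB97M-V/def2-TZVP//B3LYP-D3(BJ)/def2-SVP in the gas phase, unless something else is named, and a barrier is counted from the minimum at the reactant end of the path. For this rearrangement the calculation finds a barrier of 56.4 kcal/mol in electronic energy above the minimum at the reactant end of the path at ωB97M-V/def2-TZVP//B3LYP-D3(BJ)/def2-SVP in the gas phase. The far end of the path is described by a reaction energy of 44.7 kcal/mol in electronic energy between the minima at the two ends of the path at ωB97M-V/def2-TZVP//B3LYP-D3(BJ)/def2-SVP in the gas phase.

Now the class, as a reader has it who knows only the drawings. What makes a set of reactions one class with this one?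

The members of the class share this much: C9-N3 forms, N6-C9 breaks, and C1-N3 changes its bond order, from one reactant molecule, in the RGD1 data set, computed anew at B3LYP-D3(BJ)/def2-SVP. Nothing else is shared by rule. The numbers of the class are counted over 38 of the reactions of this class from the RGD1 data set that we have computed anew, each with a path of our own that joins its two ends.

The anchor taken from that set is a median barrier of the class of 57.8 kcal/mol in electronic energy above the minimum at the reactant end of the path. Toward the bottom of the spread stands a 10th-percentile barrier of the class of 24.8 kcal/mol. The reaction energies of the set have their own centre, a median reaction energy of the class of 20.4 kcal/mol in electronic energy.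

What does such a card say of the present case? For the barrier, the class card's estimate of 58.4 kcal/mol for the barrier in electronic energy above the minimum at the reactant end of the path at ωB97M-V/def2-TZVP//B3LYP-D3(BJ)/def2-SVP in the gas phase, made without this reaction, came out 2.0 kcal/mol too high. How good is the card over its own set? The test of that gives a mean absolute error of 16.0 kcal/mol for the card's own estimate of the barrier in electronic energy (the median of the other members), each member left out in turn.

The lengths remain. How far apart are the atoms of the two changing bonds at the saddle points of the set? The forming bond has a median C9-N3 length of 1.72 Å at the transition states of the class, with a 10th-percentile C9-N3 length of 1.57 Å. The breaking bond has a 10th-percentile N6-C9 length of 1.58 Å. Turned on this reaction, the class card's estimate of 1.73 Å for C9-N3 at the transition state, made without this reaction, came out 0.24 Å too long. For the other bond, the class card's estimate of 1.75 Å for N6-C9 at the transition state, made without this reaction, came out 0.04 Å too long. The optimised saddle point of this reaction has C9-N3 at 1.49 Å and N6-C9 at 1.71 Å at the transition state. Which of the two bonds has come further there? On the measure used, by bond order is meant the Wiberg bond order in the IAO basis, at B3LYP-D3(BJ)/def2-SVP. By that measure, at the transition state, N6-C9 is less advanced than C9-N3. As for the place of the saddle point along the path, this is a late transition state.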